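The forecaster saw the two structures, the bonds that change, the level and the medium, and it saw no number of the calculation. The reaction as drawn is `c1ccc([CH:6]=[N+:5]=[N-:2])cc1.C1COC([C:3]#[CH:8])O1>>c1ccc([C@@H:6]2[N:5]=[N:2][C:3](C3OCCO3)=[CH:8]2)cc1`. As drawn, from left to right, this step is a 1,3-dipolar cycloaddition of a diazo compound to an alkyne. Partner A is `[N-:2]=[N+:5]=[CH:6]c1ccccc1`, which bears N2, N5 and C6, and partner B is `[CH:8]#[C:3]C1OCCO1`, which bears C3 and C8. Partner A is drawn with a formal positive charge on N5 and a formal negative charge on N2, and C6 carries a phenyl ring and one hydrogen. In partner B, C8 is the terminal alkyne carbon with its hydrogen, and C3 carries a five-membered ring with two oxygen atoms. Two bonds form, C6-C8 and N2-C3, and they close a new five-membered ring of C6, N5, N2, C3 and C8. As drawn, C6-N5 drops to a single bond and C8-C3 drops to a double bond.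

The forecaster reasoned that the phenyl group would make C6 the nucleophilic end of the dipole and N2 the electrophilic end. It expected C6 to attack the terminal carbon C8 and N2 to close onto the substituted carbon C3. A clearly shorter C6-C8 distance than N2-C3 distance was expected at the transition state. The forecaster expected the acetal on C3 to stretch the N2-C3 distance further. For the height of the barrier, the forecaster judged the dipole fairly reactive and the alkyne only mildly activated. It argued that the linear alkyne would have to bend, and that the cost of bringing the partners together would already be paid in the complex. The forecaster reasoned that a strongly exothermic step should place the transition state well before the midpoint. Both new bonds should then be long, with the alkyne only slightly bent and the dipole only modestly distorted.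

In the calculation, along the path the bonds change in one stage. The optimised saddle point carries a single imaginary frequency of 458i cm-1. Of the stretching of the two forming bonds in the imaginary mode, C6-C8 makes up 62%. The forming bonds come next. The optimised structure has C6-C8 at 2.23 Å at the transition state. The forecast of 2.25 Å for C6-C8 proved 0.02 Å too long, which counts as a hit. The second new bond appears with N2-C3 at 2.28 Å. The forecast of 2.55 Å for N2-C3 proved 0.27 Å too long. The product end of the path has C6-C8 at 1.50 Å at the product end of the path and N2-C3 at 1.43 Å.

How far have the bonds come at the saddle point? For this question, by bond order is meant the Wiberg bond order in the IAO basis, by charge the IAO charge, at B3LYP-D3(BJ)/def2-SVP. The structure has a C6-C8 bond order of 0.31 at the transition state and an N2-C3 bond order of 0.26. The bonds present from the start stand at a C6-N5 bond order of 1.26, a C8-C3 bond order of 2.55 and an N2-N5 bond order of 2.28. C6-C8 stands at 30% of its change in bond order, and N2-C3 stands at 24% of its change in bond order. On average the two forming bonds stand at 27% of their change in bond order. The blind forecast that the transition state would be early holds: this is an early transition state.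

How much charge has crossed between the partners? Here partner A has given up 0.10 e of charge at the transition state, and partner B has taken up 0.10 e of charge at the transition state. Atom by atom, partner A has C6 with a charge of -0.23 e at the reactant end of the path and then C6 with a charge of -0.12 e at the transition state. Its other reacting end has N2 with a charge of -0.13 e at the reactant end of the path and then N2 with a charge of -0.08 e at the transition state. How do the frontier orbitals line up? Partner A has the HOMO of partner A at -5.6 eV at B3LYP-D3(BJ)/def2-SVP and the LUMO of partner A at -1.7 eV at B3LYP-D3(BJ)/def2-SVP. Partner B has the HOMO of partner B at -7.3 eV at B3LYP-D3(BJ)/def2-SVP and the LUMO of partner B at 0.6 eV at B3LYP-D3(BJ)/def2-SVP. The gap from the HOMO of partner B to the LUMO of partner A at B3LYP-D3(BJ)/def2-SVP, 5.6 eV, is smaller than the gap from the HOMO of partner A to the LUMO of partner B at B3LYP-D3(BJ)/def2-SVP, 6.2 eV.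

The energies remain. Energies are given in electronic energy with zero-point energy at ωB97M-V/def2-TZVP//B3LYP-D3(BJ)/def2-SVP in the gas phase and a barrier is counted from the complex of the two partners, unless something else is named. For the step as a whole, the calculation gives a -46.6 kcal/mol reaction energy at ωB97M-V/def2-TZVP//B3LYP-D3(BJ)/def2-SVP in the gas phase, in electronic energy with zero-point energy, between the minima at the two ends of the path. Going from the gas phase to the SMD (solvation model based on density) continuum model of acetonitrile at B3LYP-D3(BJ)/def2-SVP, in electronic energy, moves the barrier, counted from the complex of the two partners, by 0.2 kcal/mol: the two values count as about the same. Going from the gas phase to the SMD (solvation model based on density) continuum model of toluene at B3LYP-D3(BJ)/def2-SVP, in electronic energy, moves the barrier, counted from the complex of the two partners, by 0.3 kcal/mol: the two values count as about the same. On the geometries optimised at B3LYP-D3(BJ)/def2-SVP, the saddle point's and those of the minima on both sides, the barrier in electronic energy with zero-point energy above the complex of the two partners in the gas phase comes to 18.6 kcal/mol at B3LYP-D3(BJ)/def2-SVP, 20.4 kcal/mol at M06-2X/6-311+G(d,p), 17.2 kcal/mol at PBE0-D3(BJ)/def2-SVP, 21.8 kcal/mol at ωB97X-D/def2-TZVP and 19.7 kcal/mol at ωB97M-V/def2-TZVP. The blind forecast of 14.5 kcal/mol for the barrier in electronic energy with zero-point energy above the complex of the two partners at ωB97M-V/def2-TZVP//B3LYP-D3(BJ)/def2-SVP in the gas phase proved 5.2 kcal/mol too low.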